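`FC(F)(F)[C:6]1=[C:3](C(F)(F)F)[C@@:5]2(C3OCCO3)O[C@@H:2]1[CH:4]=[CH:9]2>>FC(F)(F)[c:6]1[c:3](C(F)(F)F)[c:5](C2OCCO2)o[cH:2]1.[CH:9]#[CH:4]`

`Fc1cccc([C@:5]23O[C@H:2]([CH:4]=[CH:9]2)[C:6](C(F)(F)F)=[C:3]3C(F)(F)F)c1>>Fc1cccc(-[c:5]2o[cH:2][c:6](C(F)(F)F)[c:3]2C(F)(F)F)c1.[CH:9]#[CH:4]`

The two reactions shown share their class: either one, taken from left to right as drawn, is a retro-Diels-Alder loss of an alkyne from a 7-oxanorbornadiene to a furan.

The 1,3-dioxolan-2-yl member and the 3-fluorophenyl member each begin with one bicyclic molecule and end with two molecules. On the left-hand side of each, the ring oxygen bridges the bridgehead carbons C5 and C2. Two two-carbon bridges link the same bridgeheads: C3-C6, whose carbons each bear a trifluoromethyl group, and C4-C9, whose carbons each bear a hydrogen. C5 is bonded to C3 and C9, and C2 to C6 and C4. On the right-hand side stand a furan, whose five-membered ring holds the ring oxygen, C5, C3, C6 and C2, and acetylene, made up of C4 and C9 with their hydrogens.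

Two bonds break in each reaction: C5-C9 and C2-C4. No new bond joins atoms that are apart on the left-hand side. C5-C3 rises to a double bond, C6-C2 rises to a double bond, C3-C6 drops to a single bond, and C4-C9 rises to a triple bond.

The one group that is changed stands on C5, an atom whose bonds change, on both sides of the reaction. In the 1,3-dioxolan-2-yl member it is a five-membered ring with two oxygens, bonded to C5 through the carbon between them. In the 3-fluorophenyl member it is a benzene ring, bonded to C5 through a ring carbon, with fluorine meta to that bond. On the right-hand side, C5 is the furan carbon between the ring oxygen and C3.

Structures are not part of the comparison: reactants and products are the gas-phase ones in both media; reaction energies are ranked with their signs, the more negative being the lower, and not ranked at 1.0 kcal/mol or less apart; right-hand side less left-hand side, taken between the separate, relaxed molecules of the two sides: that is either member's reaction energy; only the medium changes; the reaction energies stay electronic and at B3LYP-D3(BJ)/def2-SVP.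

In the gas phase, 16.2 kcal/mol is computed as the reaction energy of the 1,3-dioxolan-2-yl member, 12.1 kcal/mol as that of the 3-fluorophenyl member, so that the 3-fluorophenyl member lies 4.1 kcal/mol lower.

The 1,3-dioxolan-2-yl member has a reaction energy of 14.2 kcal/mol in a conductor-like polarizable continuum model of acetonitrile, the 3-fluorophenyl member one of 10.6 kcal/mol; the difference comes to 3.6 kcal/mol, and the lower value belongs to the 3-fluorophenyl member.

On paper, the 3-fluorophenyl member's reaction forwards and the 1,3-dioxolan-2-yl member's backwards add up to an exchange, whose energy is the 3-fluorophenyl member's reaction energy less the 1,3-dioxolan-2-yl member's.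

The shifts from the gas phase to the conductor-like model of acetonitrile are -2.0 kcal/mol (the 1,3-dioxolan-2-yl member) and -1.5 kcal/mol (the 3-fluorophenyl member); that takes the difference from -4.1 kcal/mol to -3.6 kcal/mol: a change of 0.5 kcal/mol.

From 157 reactions of this class 202 pairs were formed and counted: 0.4 kcal/mol is the median size of a difference's change, 1.0 kcal/mol that of a reaction energy's shift; in eight pairs out of ten the change is 0.8 kcal/mol or less; for the 108 pairs that can be ranked in the gas phase, the ranking in the conductor-like model of acetonitrile is the same in 99, reversed in none and too close to call in 9; this pair was itself counted.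

Given a further pair from this class, take the difference in the conductor-like model of acetonitrile to be its value in the gas phase: within 0.8 kcal/mol of that value eight times out of ten; the ranking is kept in 99 of 108 ranked pairs; for a single reaction energy the median shift is 1.0 kcal/mol, two times the difference's 0.4 kcal/mol or more; the 0.8 kcal/mol reflects how the differences scatter, not how accurate the continuum model is.

Carried over unchanged, this pair's difference would be off by 0.5 kcal/mol, within the 0.8 kcal/mol allowed; the 3-fluorophenyl member stays the lower member, in the gas phase and in the conductor-like model of acetonitrile.

How often such an estimate holds was counted on some computed cases of the class; for further cases it may hold less often.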